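The forecaster could see the structures and the bonds that change, but it could see no number of the calculation. The drawing was this: `CC[C@@H:8]1[C:9](=O)[C:1](OC)=[C:6]1OC>>CC/[CH:8]=[C:6](\OC)[C:1](OC)=[C:9]=O`. What can be read off it with certainty? The molecule on the left holds a ring of four carbon atoms. In that ring C8 bears the ethyl group and C9 is the carbonyl carbon, while C1 and C6 share the ring double bond and each carries a methoxy group. On the right the ring is gone: C9-C8 breaks, C6-C8 rises to a double bond, C1-C6 drops to a single bond, and C9-C1 rises to a double bond within a ketene unit.

The step drawn here, read from left to right, is an electrocyclic ring opening of a cyclobutenone to a vinylketene.

What has to be known before a height can be put on this? The forecaster reasoned from the opening of the bare ring. It expected the two methoxy groups to ease the opening somewhat. It expected the alkyl group on C8 to take a further share off the barrier. It guessed one figure for the barrier from these considerations. The forecaster reasoned that the ketene would be a high-energy unit, and that the two ends would lie close in energy. And where on the path should the highest point lie? The forecaster pictured the stretch of C9-C8 and the reorganisation of the pi bonds as one motion. It concluded that such a motion between balanced ends would give a central transition state. It also guessed a length for C9-C8 at that point.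

How high is the climb, then? For the energies, unless something else is named, an energy here is an electronic energy with zero-point energy at ωB97M-V/def2-TZVP on geometries from B3LYP-D3(BJ)/def2-SVP in the gas phase, and a barrier is counted from the minimum at the reactant end of the path. The calculation arrives at a barrier of 29.3 kcal/mol in electronic energy with zero-point energy above the minimum at the reactant end of the path at ωB97M-V/def2-TZVP//B3LYP-D3(BJ)/def2-SVP in the gas phase. The blind forecast of 26.0 kcal/mol for the barrier in electronic energy with zero-point energy above the minimum at the reactant end of the path at ωB97M-V/def2-TZVP//B3LYP-D3(BJ)/def2-SVP in the gas phase lies 3.3 kcal/mol under the calculated value.

What separates the two ends of the step? Next comes a reaction energy of 18.4 kcal/mol in electronic energy with zero-point energy between the minima at the two ends of the path at ωB97M-V/def2-TZVP//B3LYP-D3(BJ)/def2-SVP in the gas phase. At this level the two ends lie further apart in energy than the forecaster expected. The path has a single stage.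

The remaining questions concern bonds and atoms, and for these charges are IAO charges and bond orders are Wiberg bond orders in the IAO basis, at B3LYP-D3(BJ)/def2-SVP. How long is the bond that has to go? The optimised structures have a C9-C8 distance of 1.57 Å at the reactant end of the path and then a C9-C8 distance of 2.24 Å at the transition state. The forecast of 2.10 Å for C9-C8 is 0.14 Å shorter than the calculated value and counts as a hit.

Does charge shift between the two atoms of that bond? The carbonyl carbon appears as C9 with a charge of 0.33 e at the reactant end of the path and C9 with a charge of 0.33 e at the transition state. The carbon bearing the ethyl group appears as C8 with a charge of -0.15 e at the reactant end of the path and C8 with a charge of -0.22 e at the transition state.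

What has happened to the four changing bonds by the top of the climb? The computed structure has a C9-C8 bond order of 0.35 and a C9-C1 bond order of 1.36. Beside these stand a C6-C8 bond order of 1.33 and a C1-C6 bond order of 1.22. How far has the breaking bond gone on its own scale? C9-C8 has covered 65% of the way to its product bond order. The blind forecast that the transition state would be central does not hold: the transition state is late.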